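`O=[C:7]([N:5]=[N+:6]=[N-:8])[c:9]1cccc(C2CCCC2)c1`

Take C9-N5, C9-C7 and N5-N6: those are the bonds that have to be made and broken in `O=[C:7]([N:5]=[N+:6]=[N-:8])[c:9]1cccc(C2CCCC2)c1>>[N:8]#[N:6].O=[C:7]=[N:5][c:9]1cccc(C2CCCC2)c1`. As drawn, from left to right, this step is a Curtius rearrangement.

What is the reactant? It is an acyl azide, `[N-:8]=[N+:6]=[N:5][C:7](=O)[c:9]1cccc(C2CCCC2)c1`: a benzene ring that carries a carbonyl group at C9 and, with one ring carbon in between, a cyclopentyl group, a saturated ring of five carbons. Look at the carbonyl carbon, C7, and you find three partners: its oxygen, the ring carbon C9 and the nitrogen N5. What hangs on N5? A chain of three nitrogens, N5, N6 and N8, runs out from C7, with a formal plus charge on N6 and a formal minus charge on N8. N5 bears nothing beyond C7 and N6, and C9 has two ring carbons as its other neighbours. Neither of these two atoms carries a hydrogen.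

Now follow C9 through the step. C9-C7 breaks and C9-N5 forms, which takes the ring from the carbon to the neighbouring nitrogen. N5-N6 breaks in the same step, and N6 and N8 leave as a separate molecule. What do you have on the right? One product is dinitrogen, `[N:8]#[N:6]`, with a triple bond between N6 and N8 and no formal charges. The other is an isocyanate, `O=[C:7]=[N:5][c:9]1cccc(C2CCCC2)c1`: C7-N5 rises to a double bond, C7 now bears two double bonds, one to its oxygen and one to N5, and N5 bears the ring at C9.

Gas phase, electronic energies, barriers from the reactant at its lowest located minimum; the geometries come from B3LYP-D3(BJ)/def2-SVP. -4.2 kcal/mol: by so much this step's barrier moves from M06-2X/def2-TZVP, 35.9 kcal/mol, to ωB97M-V/def2-TZVP, 31.7 kcal/mol. Eight of ten of the 203 steps of its class computed alike show a move between -4.3 kcal/mol and -3.4 kcal/mol, with a median of -3.8 kcal/mol: this step lies inside that span. Add the class's median to a barrier at M06-2X/def2-TZVP: in eight of ten or more of these steps the sum lay within 0.5 kcal/mol of the barrier at ωB97M-V/def2-TZVP; on a next step of the class allow for as much. Held against this step: the sum, 32.1 kcal/mol, lies 0.4 kcal/mol from the barrier at ωB97M-V/def2-TZVP, 31.7 kcal/mol: inside the allowance.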